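`FC(F)(F)O[C:1]1=[C:2](C(F)(F)F)[C@H:5]2CC[C@@H:8]1[C:4]2=[O:6]>>[O+:6]#[C-:4].FC(F)(F)O[C:1]1=[CH:8]CC[CH:5]=[C:2]1C(F)(F)F`

`Fc1cccc([C:1]2=[C:2](C(F)(F)F)[C@@H:5]3CC[C@H:8]2[C:4]3=[O:6])c1>>[O+:6]#[C-:4].Fc1cccc([C:1]2=[CH:8]CC[CH:5]=[C:2]2C(F)(F)F)c1`

Read from left to right, both reactions drawn here are of one class: each is a cheletropic loss of carbon monoxide from a cyclic ketone to a diene.

What stays the same in both reactions is the frame. In the trifluoromethoxy member and in the 3-fluorophenyl member alike, the starting ketone is a six-membered carbon ring spanned by a one-carbon carbonyl bridge, and that ring holds one double bond and two neighbouring methylene groups. The carbonyl carbon is C4 and its oxygen is O6. The two bridgehead carbons that hold C4 are C5 and C8, each bearing one hydrogen. The ring double bond is C1-C2, with C1 joined to C8 and C2 joined to C5. C2 carries a trifluoromethyl group in both members.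

The one group that is changed stands on C1: a trifluoromethoxy group, bonded through its oxygen, in the trifluoromethoxy member, and a 3-fluorophenyl ring, bonded through a ring carbon, in the 3-fluorophenyl member. C1 is next to C8, one end of a breaking bond, and is itself an end of neither breaking bond.

Two bonds break, C8-C4 and C5-C4, and no new pair of atoms becomes bonded. In the ring left behind, C8-C1 rises to a double bond, C2-C5 rises to a double bond, and C1-C2 drops to a single bond. C4 leaves with O6 as carbon monoxide, and C4-O6 rises to a triple bond. The other product is a cyclic diene with six carbons in its ring, and it keeps both methylene groups and both substituents.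

The zero of both barriers is the reactant at its lowest located minimum; the energies in both media rest on the geometries optimised in the gas phase; all barriers here are electronic energies from one level, B3LYP-D3(BJ)/def2-SVP; two barriers that lie 1.0 kcal/mol or less apart count as too close to call. In the gas phase one finds a barrier of 33.3 kcal/mol for the trifluoromethoxy member and of 35.4 kcal/mol for the 3-fluorophenyl member; the gap is 2.1 kcal/mol, and the lower barrier is the trifluoromethoxy member's. The barriers in a conductor-like polarizable continuum model of acetonitrile are 34.1 kcal/mol for the trifluoromethoxy member and 36.8 kcal/mol for the 3-fluorophenyl member; between the two lies a gap of 2.7 kcal/mol, the trifluoromethoxy member being the lower. With the change of medium the trifluoromethoxy member's barrier moves by +0.8 kcal/mol and the 3-fluorophenyl member's by +1.4 kcal/mol: the gap (the 3-fluorophenyl member's barrier less the trifluoromethoxy member's) goes from +2.1 kcal/mol to +2.7 kcal/mol and so moves by 0.6 kcal/mol. Over 320 counted pairs, made of 264 reactions of this class, 2.0 kcal/mol is the median size of a barrier's move and 0.3 kcal/mol that of a gap's; eight of ten gaps move by 0.6 kcal/mol or less; of the 131 pairs whose gap is called in the gas phase, the order in the conductor-like model of acetonitrile is the same in 116, the reverse in none and too close to call in 15; this pair is among those counted. With a further pair of the class in view, the estimate of the gap in the conductor-like model of acetonitrile is the gap in the gas phase, to within 0.6 kcal/mol in eight cases of ten; a barrier by itself moves by 2.0 kcal/mol in the median, at least twice as far as a gap (0.3 kcal/mol); these numbers are on the change of medium alone, not on how true the continuum model is. With 0.6 kcal/mol, the move of this pair's gap lies within the allowance of 0.6 kcal/mol; and the order stands: the lower barrier is the trifluoromethoxy member's in the gas phase and in the conductor-like model of acetonitrile.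

How often such an estimate holds was counted on some computed cases of the class; for further cases it may hold less often.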